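`CO[c:9]1o[cH:2][cH:3][cH:5]1.CO/[CH:4]=[CH:7]/C#N`

What happens to the barrier of this furan cycloaddition when the group on C9 is bromo and not methoxy?

Start with what the drawings show. The methoxy member joins `CO[c:9]1[cH:5][cH:3][cH:2]o1` to `CO/[CH:4]=[CH:7]/C#N`, and the bromo member joins `Br[c:9]1[cH:5][cH:3][cH:2]o1` to the same alkene. In the furan, C9 and C2 are the two ring carbons bonded to the ring oxygen: C9 carries the varied group and C2 carries hydrogen. On the alkene, C4 carries a methoxy group and C7 carries a cyano group. Two bonds form, C9-C7 and C2-C4, while C7-C4 drops to a single bond and C5-C3 gains double-bond character. The reacting atoms form a ring of six atoms at the transition state, exo in both members. The changed group therefore sits directly on an atom that gains a bond.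

The forecaster reasoned that the cyano group would make this a normal-demand cycloaddition with the furan as the electron-rich partner. It argued that a methoxy group on C9 should push density into the ring and should support positive character at C9. The forecaster expected a bromine on C9 to offer no comparable support. The forecaster expected the methoxy member to have the lower barrier, and it guessed at the size of the gap as well.

Energies are given in electronic energy at ωB97M-V/def2-TZVP//B3LYP-D3(BJ)/def2-SVP in the gas phase, unless something else is named, and a barrier is counted from the separated molecules. The blind forecast that the methoxy member would have the lower barrier holds: the barrier in electronic energy above the separated molecules at ωB97M-V/def2-TZVP//B3LYP-D3(BJ)/def2-SVP in the gas phase for the methoxy member, 22.3 kcal/mol, is lower than that for the bromo member, 28.5 kcal/mol. Turning to the size of the gap: the blind forecast of 3.0 kcal/mol for the gap by which the methoxy member would lie below the other, both barriers taken in electronic energy above the separated molecules at ωB97M-V/def2-TZVP//B3LYP-D3(BJ)/def2-SVP in the gas phase, came out 3.2 kcal/mol too small. Read from one member to the other, the barrier in electronic energy above the separated molecules at ωB97M-V/def2-TZVP//B3LYP-D3(BJ)/def2-SVP in the gas phase of the bromo member lies 6.2 kcal/mol above that of the methoxy member. For comparison, the barrier in electronic energy above the separated molecules at B3LYP-D3(BJ)/def2-SVP in the gas phase for the methoxy member, 17.9 kcal/mol, is lower than that for the bromo member, 24.9 kcal/mol.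

Now open up the two transition states, where charges are IAO charges and bond orders are Wiberg bond orders in the IAO basis, at B3LYP-D3(BJ)/def2-SVP. Begin at the carbon that carries the changed group: the share of its change in bond order that C9-C7 has made at the transition state of the bromo member, 33%, is larger than that at the transition state of the methoxy member, 22%. At the other new bond, the share of its change in bond order that C2-C4 has made at the transition state of the bromo member, 62%, is smaller than that at the transition state of the methoxy member, 73%. Within each member, C2-C4 is further along than C9-C7 at the transition state of the methoxy member, and C2-C4 is further along than C9-C7 at the transition state of the bromo member. On the position along the path, the transition state is central in both members. As for where the step ends, the reaction energy in electronic energy between the separate, relaxed molecules of the two sides at ωB97M-V/def2-TZVP//B3LYP-D3(BJ)/def2-SVP in the gas phase for the methoxy member, -11.1 kcal/mol, is lower than that for the bromo member, -9.2 kcal/mol.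

The charges come next. The two members are about the same in the charge on C2 and the charge on C4, all at the transition state. At the carbon with the changed group, the charge on C9 at the transition state of the methoxy member, 0.45 e, is more positive than that at the transition state of the bromo member, 0.12 e. At C7, the partner carbon of that bond, the charge on C7 at the transition state of the methoxy member, -0.35 e, is more negative than that at the transition state of the bromo member, -0.28 e.

Does the charge on C7 at the transition state go along with the barrier in this pair?

In this pair the lower barrier in electronic energy above the separated molecules at ωB97M-V/def2-TZVP//B3LYP-D3(BJ)/def2-SVP in the gas phase goes with the more negative charge on C7 at the transition state.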